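`COc1ccc(CC[S@@H+:1][SiH2-:8])cc1>>COc1ccc(CC[S:1][SiH3:8])cc1`

`COc1cccc(CC[S@@H+:1][SiH2-:8])c1>>COc1cccc(CC[S:1][SiH3:8])c1`

Taken from left to right as drawn, each of the two reactions is a shift of a hydrogen from sulfur to silicon in the Lewis adduct of a silylene with a single thiol molecule, the second half of the insertion into the S-H bond, computed in the gas phase.

The 4-methoxyphenyl member and the 3-methoxyphenyl member share the same three reacting atoms: S1, Si8 and H1. On the left-hand side of each reaction, S1 carries a formal plus charge and is bonded to the end carbon of a two-carbon chain, to Si8 and to H1. Si8 carries a formal minus charge and two hydrogens of its own. On the right-hand side both formal charges are gone: S1 is bonded to the chain and to Si8, and Si8 carries three hydrogens, the former H1 among them. The bookkeeping is the same for both members: Si8-H1 is a new bond on the right-hand side, and S1-H1 is lost.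

The one thing that changes from member to member is where the methoxy group stands on the benzene ring. In the 4-methoxyphenyl member it is on the ring carbon directly opposite the one that carries the chain. In the 3-methoxyphenyl member it is on a ring carbon with a single ring carbon between it and the one that carries the chain. Either way, the ring and the two chain carbons separate the methoxy group from S1, on both sides of the reaction, so it sits on no reacting atom and next to none.

Reaction energies are ranked with their signs, the more negative being the lower, and not ranked at 1.0 kcal/mol or less apart; neither the kind of energy nor the medium changes: each number is an electronic reaction energy in the gas phase; the same structures, those optimised at B3LYP-D3(BJ)/def2-SVP, are used at both levels; right-hand side less left-hand side, taken between the reactant and the product, each at its lowest located minimum: that is either member's reaction energy. Taken at B3LYP-D3(BJ)/def2-SVP, the reaction energy is -41.9 kcal/mol in the 4-methoxyphenyl member's case and -43.9 kcal/mol in the 3-methoxyphenyl member's; the two differ by 2.0 kcal/mol, with the 3-methoxyphenyl member the lower. For the reaction energy at B3LYP-D3(BJ)/def2-TZVP the calculation returns -42.1 kcal/mol for the 4-methoxyphenyl member and -43.9 kcal/mol for the 3-methoxyphenyl member: the 3-methoxyphenyl member is lower in reaction energy by 1.8 kcal/mol. The difference, the 3-methoxyphenyl member's reaction energy less the 4-methoxyphenyl member's, is what a formal exchange would cost or give: the 3-methoxyphenyl member's reaction forwards together with the 4-methoxyphenyl member's backwards. The step from B3LYP-D3(BJ)/def2-SVP to B3LYP-D3(BJ)/def2-TZVP changes the reaction energy of the 4-methoxyphenyl member by -0.2 kcal/mol and that of the 3-methoxyphenyl member by 0.0 kcal/mol; with its sign, the difference is -2.0 kcal/mol before and -1.8 kcal/mol after the change, 0.2 kcal/mol apart. The count for this class covers 123 pairs built from 117 reactions: 0.2 kcal/mol is the median size of a difference's change, 0.2 kcal/mol that of a reaction energy's shift; in eight pairs out of ten the change is 0.5 kcal/mol or less; of 60 pairs with a lower member at B3LYP-D3(BJ)/def2-SVP, that member is still the lower at B3LYP-D3(BJ)/def2-TZVP in 50, the other one in none, and the call is too close in 10; this pair was itself counted for the class. On a further pair from this class, take the difference at B3LYP-D3(BJ)/def2-TZVP to be its value at B3LYP-D3(BJ)/def2-SVP: within 0.5 kcal/mol of that value eight times out of ten; the lower member stays the lower in 50 of 60 pairs that can be ranked; for a single reaction energy the median shift, 0.2 kcal/mol, is not above the 0.2 kcal/mol by which a difference changes; what is measured is the change of level, not the error of either level. Carried over unchanged, this pair's difference would be off by 0.2 kcal/mol, within the 0.5 kcal/mol allowed; at B3LYP-D3(BJ)/def2-SVP as at B3LYP-D3(BJ)/def2-TZVP, the lower reaction energy belongs to the 3-methoxyphenyl member.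

How often such an estimate holds was counted on some computed cases of the class; for further cases it may hold less often.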